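What does the step `N[C:7]1=[C:1](N)[C:8](=[O:2])[CH2:6]O1>>N[C:7]1([C:1](N)=[C:8]=[O:2])O[CH2:6]1` do to its atoms, and what does its barrier come to in two kinds of calculation?

The bond to make is C6-C7 and the bond to break is C6-C8. A class means here the same pattern of bonds that form, break or change their order, between the same elements; its members are steps of two public data sets, computed anew.

Let us go through the reactant with care. `N[C:7]1=[C:1](N)[C:8](=[O:2])[CH2:6]O1` is a five-membered ring of four carbons and one oxygen: going round it, we meet C7, C1, C8, C6 and the unlabelled ring oxygen. C7 carries an amino group and the ring oxygen, and a double bond joins it to C1. C1 carries the second amino group. C8 is a ketone carbon, doubly bonded to O2 and singly bonded to C1 and C6. C6 is a methylene carbon, and its other ring neighbour is the ring oxygen, which closes the ring by its bond to C7. The molecule has no further substituent.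

Now watch C6. C6-C8 breaks and C6-C7 forms, while C6 keeps its two hydrogens and its bond to the ring oxygen. C7-C1 drops to a single bond, and C8-C1 rises to a double bond. C8-O2 is drawn double on both sides. At the saddle point, the four atoms C6, C7, C1 and C8 form a ring, and C8-O2 lies outside it.

What is new in the product, `N[C:1](=[C:8]=[O:2])[C:7]1(N)[CH2:6]O1`, is a three-membered epoxide ring of C6, C7 and the oxygen, and a ketene unit running from C1 through C8 to O2. C7 now bears its amino group, the ring oxygen, C6 and C1, and C8 is bonded to C1 and O2 alone.

Geometries from B3LYP-D3(BJ)/def2-SVP; on them electronic energies in the gas phase, barriers from the minimum at the reactant end of the path. The barrier of this step: 76.9 kcal/mol at M06-2X/def2-TZVP; 77.5 kcal/mol at ωB97M-V/def2-TZVP; the move, +0.6 kcal/mol. Eight of ten of the 808 steps of its class computed alike show a move between -1.1 kcal/mol and +2.2 kcal/mol, with a median of +0.4 kcal/mol: this step lies inside that span. The class's median move, +0.4 kcal/mol, is small: what counts on a next step of this class computed alike is the allowance: the barrier at M06-2X/def2-TZVP with the median added came within 1.8 kcal/mol of the barrier at ωB97M-V/def2-TZVP in eight of ten or more of these steps. This step's own sum, 77.3 kcal/mol, misses its barrier at ωB97M-V/def2-TZVP by 0.2 kcal/mol: within the allowance; without the median added the miss is 0.6 kcal/mol; this step is itself among the 808 steps counted.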